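Notes to self on the fragmentation of `C[C@@H](O)CCC=O`. What the forecaster could see: the drawn structures, the list of bonds that change, the method and the medium. What it could not see: any number from the calculation.

The labelled reaction is `C[C@@H](O)[CH2:5][CH2:8][CH:7]=O>>C[C@@H](O)[CH:5]=[CH2:8].O=[CH2:7]`. Reading it off the drawing: C7 is the aldehyde carbon, C8 is the methylene carbon next to it, and C5 is the following methylene carbon, which sits beside the carbon bearing the hydroxyl group. C8-C7 breaks, C5-H5 breaks, and C7-H5 forms. C5-C8 rises to a double bond. The products are `[CH2:8]=[CH:5][C@@H](C)O` and `[CH2:7]=O`. The reacting atoms H5, C5, C8 and C7 form a ring of four atoms at the transition state.

Now the forecast. The forecaster reasoned that such a small ring of reacting atoms gets no helpful orbital assistance, so that the barrier should be high. It thought of related four-centre eliminations from aldehydes as its reference, and it expected a pure functional with a small basis to give somewhat lower values. The forecaster judged the effect of the neighbouring hydroxyl-bearing carbon on the developing double bond to be small. For the geometry, the forecaster pictured the carbon-carbon bond as largely broken, with a formyl-like fragment that would sit beside the chain and pull off the hydrogen. C8-C7 should therefore be strongly stretched, in the forecaster's view. H5 was expected to be still in flight between C5 and C7, so that C7-H5 should stand clearly above its length in the product. From the cleaved heavy-atom bond and the partly moved hydrogen the forecaster concluded that the transition state would be late.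

The saddle point and the energies at B97-D3/def2-mSVP are those of the data set of Grambow, Pattanaik and Green: electronic energies in the gas phase, each side as the set optimised it, the molecules of a side together as one complex. The set checked that the motion of the imaginary mode fits the bonds that change and reports no path followed down from the saddle point. Bond orders (Wiberg, IAO basis) and IAO charges are ours, at B3LYP-D3(BJ)/def2-SVP on the set's geometries, as is any energy named at that level.

Geometry to begin with. The new bond to hydrogen: the optimised saddle point has C7-H5 measuring 1.23 Å at the transition state, to set beside C7-H5 measuring 1.11 Å in the products' complex. On this length, the blind forecast of 1.50 Å for C7-H5 at the transition state is 0.27 Å longer than the calculated value. The bond that H5 gives up shows C5-H5 measuring 1.10 Å in the reactant and C5-H5 measuring 1.66 Å at the transition state. Next the carbon-carbon bond, with C8-C7 measuring 1.51 Å in the reactant and C8-C7 measuring 1.74 Å at the transition state. The forecast of 2.20 Å for C8-C7 is 0.46 Å longer than the calculated value.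

Then the bond orders. In shares of change, C7-H5 stands at 71% of its change in bond order, and C5-H5 stands at 78% of its change in bond order. For the heavy-atom bond, C8-C7 stands at 34% of its change in bond order. Worth noting for later: at the transition state, C5-H5 is further along than C8-C7, and at the transition state, C8-C7 is less advanced than C7-H5. Averaged, the three forming and breaking bonds have made 61% of their change in bond order on average at the transition state. As to where the saddle point sits, the blind forecast that the transition state would be late holds: this is a late transition state.

Energies come at the end of these notes. The calculation finds a 26.8 kcal/mol reaction energy. For the way back there is a 41.0 kcal/mol reverse barrier above the products' complex. The forward climb comes out as a barrier above the reactant that comes to 67.8 kcal/mol. For the height of that climb, the blind forecast of 84.0 kcal/mol for the barrier lies 16.2 kcal/mol over the calculated value.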